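Bonds to make and break in `CC(=O)OC[c:1]1[n:3][n:5][n:4](-c2ccccc2)[n:2]1>>CC(=O)OC[C:1]#[N+:2][N-:4]c1ccccc1.[N:3]#[N:5]`: the break list is C1-N3 and N4-N5, and the make list is empty.

As drawn, from left to right, this step is a loss of dinitrogen from a 2-substituted tetrazole to a nitrile imine.

The reactant, `CC(=O)OC[c:1]1[n:3][n:5][n:4](-c2ccccc2)[n:2]1`, is built on a five-membered ring of one carbon and four nitrogens. In ring order the atoms are C1, N3, N5, N4 and N2, and N2 is bonded back to C1. C1 is the sole ring carbon. It carries a methylene group, and that methylene is bonded to the single-bonded oxygen of an acetate ester. N4 carries a phenyl group. N3, N5 and N2 carry no substituent. Each of the two bonds on the break list has one end in the pair N3 and N5, and the other end at a substituted ring atom, C1 or N4. Cutting both opens the ring and gives two molecules on the right. One is `[N:3]#[N:5]`, made of N3 and N5, drawn with a triple bond between them and with no formal charges. The other is `CC(=O)OC[C:1]#[N+:2][N-:4]c1ccccc1`, an open chain that runs from the methylene carbon through C1, N2 and N4 to the phenyl group. C1-N2 is drawn as a triple bond there. N2 has a formal positive charge, and N4 has a formal negative charge.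

A barrier is counted from the reactant at its lowest located minimum; every structure stays as optimised in the gas phase; a solvent model changes the energy alone; all barriers rest on electronic energies from B3LYP-D3(BJ)/def2-SVP.

From a conductor-like polarizable continuum model of acetonitrile to the SMD (solvation model based on density) continuum model of acetonitrile this step's barrier goes from 40.2 kcal/mol to 40.8 kcal/mol; that makes a shift of +0.6 kcal/mol.

With 274 steps of this class counted, this change of model moves the barrier by +1.1 kcal/mol in the median; +0.7 kcal/mol to +1.3 kcal/mol covers eight of ten steps; this step is one of the counted; it lies below that span.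

Where a further step of this class comes in, the estimate of the barrier in the SMD model of acetonitrile is the value in the conductor-like model of acetonitrile plus 1.1 kcal/mol; the margin that goes with the estimate is 0.4 kcal/mol, the farthest that the span runs from its median; what the margin covers is the shift's spread among the counted steps, not a model's error.

This step's barrier by the rule is 40.2 kcal/mol plus 1.1 kcal/mol, which is 41.3 kcal/mol; the barrier computed in the SMD model of acetonitrile is 40.8 kcal/mol, so that 0.5 kcal/mol lies between the two, outside the margin; without the 1.1 kcal/mol of the rule the gap is 0.6 kcal/mol.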